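`c1c(S(=O)(N(CC)CC)=O)ccc(c1)S(N1CC[CH2:7][C@H:5](C1)[C:3]([N:4]1[CH2:1]C2(CN(C(OC(C)(C)C)=O)C2)[CH2:6]1)=[O:2])(=O)=O`

On the carbonyl side of the moving bond sits C5, a ring carbon of a piperidine, with its ring neighbour C7; on the nitrogen side sit C1 and C6, the methylene carbons of an azetidine, both bonded to one spiro carbon shared with a second azetidine, whose nitrogen carries a tert-butyl carbamate: `c1c(S(=O)(N(CC)CC)=O)ccc(c1)S(N1CC[CH2:7][C@H:5](C1)[C:3]([N:4]1[CH2:1]C2(CN(C(OC(C)(C)C)=O)C2)[CH2:6]1)=[O:2])(=O)=O`. The piperidine nitrogen bears a sulfonyl group that leads through a benzene ring to a diethyl sulfonamide at the para position. The moving part is C3-N4, which joins the carbonyl carbon C3, with its oxygen O2, to the ring nitrogen N4. The step is a rotation around the bond from carbon to nitrogen in a tertiary amide. Start and end share one drawing, and the turn about C3-N4 separates them. OrbMol v2 (a neural network potential) supplied the coordinates and energies. This answer sets out a blind forecast first and the calculation after it.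

The forecaster had the drawing, the type of step and a note on the start, and no number. It reasoned that C1 and C6 hung on the same spiro carbon and that the far ring was symmetric about the axis through that carbon, so swapping them across the carbonyl gave essentially the same structure, with only a small residual energy from imperfect conformer matching in the flexible sulfonamide and piperidine parts. The barrier, it thought, came from losing the donation of the nitrogen lone pair into the carbonyl. Ring strain made N4 more pyramidal than in an open dialkyl amide and put more s character into that lone pair, which slightly weakened the resonance. The pinned-back ring also left little ground-state crowding against C5 and its neighbour C7, so it foresaw little steric relief at the saddle. With nothing in the gas phase to stabilise the planar form, it settled on a moderate barrier. At the saddle it pictured the lone pair orthogonal to the carbonyl system, N4 fully pyramidalised and the axis stretched to a near single-bond value.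

The calculation now answers each part of the forecast, energy first. Barriers start from the starting form, as gas-phase electronic energy. The path holds a climb of 15.2 kcal/mol to the saddle point and 12.1 kcal/mol for the reverse step. The path was followed from one initial conformer. For the barrier the guess stood at 15.0 kcal/mol, 0.2 kcal/mol too low. The step ends 3.1 kcal/mol above its start. On end minus start the forecaster named 0.2 kcal/mol, which is 2.9 kcal/mol too low.

The geometry answers the second part, beginning at the ring. C6 and C1 trade places: C6 is on the side of O2 in the form it leaves, C1 in the form it reaches. Two torsions follow this exchange atom by atom: the torsion O2-C3-N4-C1 is about -160° in the form it leaves, 50° at the transition state and about 15° in the form it reaches, and the torsion O2-C3-N4-C6 is about -15° in the form it leaves, -52° at the saddle point and about 155° in the form it reaches. At the saddle point C6 and C1 straddle the carbonyl plane and lean toward O2. C3-N4 comes to 1.44 Å in the transition state, against 1.35 Å in the form it leaves and 1.36 Å in the form it reaches. The guess of 1.44 Å for the axis at the saddle point met the computed value. The total of the bond angles around N4 reads about 320° in the transition structure, against 354° in the form it leaves and 352° in the form it reaches. C3-C5 goes from 1.52 Å through 1.50 Å at the transition state to 1.52 Å. The group joined through C5-C3 turns as well: the torsion angle C7-C5-C3-O2 reads 114° in the transition state, against about 40° in the form it leaves and about 160° in the form it reaches. The numbers have a clear pedigree. OrbMol v2 mimics ωB97M-V with def2-TZVPD. One limit remains on the path itself. Just one of the two ways over the top was computed.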